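Notes to self. Reactant end of the path: two separate molecules, with no bond between them yet. The reaction as drawn: `[CH:3]#[N+:6][CH2-:2].CCOC(=O)[CH:1]=[C:8](C)C>>CCOC(=O)[C@H:1]1[CH:3]=[N:6][CH2:2][C:8]1(C)C`.

As drawn, from left to right, this step is a 1,3-dipolar cycloaddition of a nitrile ylide to an alkene.

On the left, C3 carries one hydrogen and is triple-bonded to N6, which bears the formal plus charge. N6 is also joined to C2, the methylene end, which bears the formal minus charge. In the second molecule, C1 carries the ester group and one hydrogen and is double-bonded to C8, and C8 carries two methyl groups.

Reading across the arrow, C3 bonds to C1 and C2 bonds to C8, so a ring closes. The product as drawn has a five-membered ring with one nitrogen in it. Going round that ring: C1, C3, N6, C2, C8. Two bonds form, C3-C1 and C2-C8, C3-N6 drops to a double bond, and C1-C8 drops to a single bond.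

For all that comes next: the setting, unless another is named: electronic energy, B3LYP-D3(BJ)/def2-SVP, the gas phase; a barrier is measured from the complex of the two partners. The charges are IAO charges and the bond orders are of Wiberg's kind, in the IAO basis.

The pairs to watch are C3 with C1 and C2 with C8. In the calculation, once 4% of the stretch of the path in which the bonds change lies behind, the electronic energy at B3LYP-D3(BJ)/def2-SVP in the gas phase has come to 6.7 kcal/mol above the complex of the two partners; C3-C1 measures 2.73 Å (bond order 0.05), C2-C8 measures 2.72 Å (0.07).

Where does the transition state lie? The transition state is reached at 32% of the stretch of the path in which the bonds change.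

How high is it? The calculation gives an 11.2 kcal/mol barrier at B3LYP-D3(BJ)/def2-SVP in the gas phase, in electronic energy, above the complex of the two partners. Next to it stands a 12.4 kcal/mol barrier at ωB97M-V/def2-TZVP//B3LYP-D3(BJ)/def2-SVP in the gas phase, in electronic energy, above the complex of the two partners.

The optimised transition state has the s-cis shape, with the oxygen of the non-reacting carbonyl group on C1 on the same side of its bond to C1 as the double bond C1-C8.

Is this transition state early or late? Early or late is judged here by the bond orders: on average the two forming bonds have come 24% of their way at the transition state (early under 40%, late over 60%), which makes it early; the place on the way, in per cent of the stretch, is a second measure. Along the path the bonds change in one stage.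

And where do C3 and C1, C2 and C8 stand further along the stretch? On the far side of the transition state, once 77% of the stretch of the path in which the bonds change lies behind, the electronic energy at B3LYP-D3(BJ)/def2-SVP in the gas phase has come to 21.2 kcal/mol below the complex of the two partners; C3-C1 measures 1.98 Å (bond order 0.72), C2-C8 measures 1.82 Å (0.84).

From the point at 77% of that stretch the energy has 36.9 kcal/mol yet to fall to the minimum at the product end of the path. The calculation finds a -58.1 kcal/mol reaction energy at B3LYP-D3(BJ)/def2-SVP in the gas phase, in electronic energy, between the minima at the two ends of the path. B3LYP-D3(BJ)/def2-SVP puts this step's reaction energy too high: on the same geometries ωB97M-V/def2-TZVP gives -67.5 kcal/mol.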